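The forecaster thought first of what an acetyl group and a methoxy group would do to the molecules that bear them. The step in question is drawn as `CC(=O)/[CH:4]=[N+:7](\C)[CH2-:3].CO/[CH:2]=[CH:8]/C>>CO[C@@H:2]1[CH2:3][N:7](C)[C@@H:4](C(C)=O)[C@H:8]1C`. The step drawn here, read from left to right, is a 1,3-dipolar cycloaddition of an azomethine ylide to an alkene. Partner A is `[CH2-:3]/[N+:7](C)=[CH:4]/C(C)=O`, which bears C3, C4 and N7, and partner B is `C/[CH:8]=[CH:2]/OC`, which bears C2 and C8. The acetyl group stands on C4, the methoxy group on C2 and the methyl group on C8, while N7 carries a methyl group of its own and the formal positive charge. The formal negative charge sits on C3. Two bonds form, C4-C8 and C3-C2, and the product `CO[C@@H]1CN(C)[C@@H](C(C)=O)[C@H]1C` holds a five-membered ring.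

What can be reasoned from the drawing alone? The forecaster reasoned that the acetyl group would pull density out of partner A and make C4 the electrophilic end, but that choice of end is probably mistaken: the acetyl group stabilizes negative charge on C4, which should leave C3 the more electrophilic end. The methoxy group should push density into partner B and make C8 the nucleophilic end. The forecaster pictured C8 reaching toward C4 for the first contact. It reasoned that positive character stabilized by the methoxy oxygen would then build on C2 and that the carbanionic C3 would close onto it. The forecaster expected C4-C8 to be clearly the shorter distance at the transition state, with C3-C2 stretched. On the height of the barrier, the forecaster judged partner B a mismatched partner for a dipole carrying an acceptor. It expected the methyl group on C8 to add cost at the bond it thought the more advanced. The forecaster assumed that the gas phase would offer no stabilization of a polarized transition state. The forecaster concluded that the transition state should be early because both bonds should still be long and the ring only partly formed.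

Each of these claims needs its own test, and geometry is the place to start. The transition state on this path is endo, with the acetyl carbonyl group s-cis to the reacting C4-N7 double bond. Endo and exo go by the alkene's methyl group here, and not by its ether group. How long is the bond between C4 and C8 at that point? The optimised structure has a C4-C8 distance of 2.37 Å at the transition state. The forecast of 2.12 Å for C4-C8 turned out 0.25 Å too short. And the other new bond? Its distance comes to a C3-C2 distance of 2.24 Å. The forecast of 2.50 Å for C3-C2 turned out 0.26 Å too long. C4-C8 at the transition state, 2.37 Å, is longer than C3-C2, 2.24 Å. For scale, the product end of the path has a C4-C8 distance of 1.58 Å at the product end of the path and a C3-C2 distance of 1.55 Å.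

Distances alone leave open how far the bonding has come, and that question needs a definition before it can be answered: the bond orders are of Wiberg's kind, in the IAO basis and the charges are IAO charges, at B3LYP-D3(BJ)/def2-SVP. The new bonds stand at a C4-C8 bond order of 0.29 at the transition state and a C3-C2 bond order of 0.37. What of the bonds present from the start? In the calculation they show a C8-C2 bond order of 1.47 and a C3-N7 bond order of 1.32. Along the path the bonds change in one stage, with a synchronicity of 0.89 at the transition state. C4-C8 has made 29% of its change in bond order at the transition state, and C3-C2 has made 37% of its change in bond order. The two forming bonds have made 33% of their change in bond order on average. The blind forecast that the transition state would be early holds: this is an early transition state.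

That leaves the energies, and a number means little until its terms are fixed: the setting, unless another is named: electronic energy, ωB97M-V/def2-TZVP//B3LYP-D3(BJ)/def2-SVP, the gas phase, with a barrier measured from the separated molecules. How much does the whole step release? The two ends of the path lie apart by a reaction energy of -56.5 kcal/mol at ωB97M-V/def2-TZVP//B3LYP-D3(BJ)/def2-SVP in the gas phase, in electronic energy, between the separate, relaxed molecules of the two sides. And what must be paid on the way? The bill has three entries: the 12.7 kcal/mol of electronic energy to distort partner A, the 12.4 kcal/mol of electronic energy to distort partner B and the electronic interaction energy of -20.0 kcal/mol between them add up to the barrier of 5.1 kcal/mol in electronic energy above the separated molecules at B3LYP-D3(BJ)/def2-SVP in the gas phase. The last number needed is an 8.6 kcal/mol barrier at ωB97M-V/def2-TZVP//B3LYP-D3(BJ)/def2-SVP in the gas phase, in electronic energy, above the separated molecules. The blind forecast of 14.0 kcal/mol for the barrier in electronic energy above the separated molecules at ωB97M-V/def2-TZVP//B3LYP-D3(BJ)/def2-SVP in the gas phase turned out 5.4 kcal/mol too high.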